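`CC(C)[C:2]#[N+:3][O-:4].CS[C:6](C)=[CH2:9]`

I start with the ring. Five atoms carry the change: C2, N3, O4, C9 and C6. Three of them come from `CC(C)[C:2]#[N+:3][O-:4]`, where C2 bears the isopropyl group and O4 the formal negative charge. Two come from `[CH2:9]=[C:6](C)SC`, where C6 bears a methyl group and the methylthio group and C9 is the methylene end. C2-C6 forms. O4-C9 forms. C2-N3 drops to a double bond, and C6-C9 drops to a single bond. The outcome is `CS[C@:6]1(C)[CH2:9][O:4][N:3]=[C:2]1C(C)C`, a ring of five atoms as drawn, with C6 now a carbon holding four different neighbours.

How high is the saddle point? And how many answers does that question have? I need a convention to begin with: energies are given in electronic energy at ωB97M-V/def2-TZVP//B3LYP-D3(BJ)/def2-SVP in the gas phase, unless something else is named, and a barrier is counted from the separated molecules.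

I begin with the bare number, and the calculation finds a barrier of 17.3 kcal/mol in electronic energy above the separated molecules at ωB97M-V/def2-TZVP//B3LYP-D3(BJ)/def2-SVP in the gas phase.

Next kind of energy. Zero-point energy is the vibrational energy that a molecule keeps even in its ground vibrational state. With it included I have a barrier of 18.1 kcal/mol in electronic energy with zero-point energy above the separated molecules at ωB97M-V/def2-TZVP//B3LYP-D3(BJ)/def2-SVP in the gas phase. On to enthalpy, where the same saddle point shows a barrier of 17.6 kcal/mol in enthalpy above the separated molecules at ωB97M-V/def2-TZVP//B3LYP-D3(BJ)/def2-SVP in the gas phase. Now free energy, and the computed value is a barrier of 31.2 kcal/mol in free energy (harmonic, 1 atm) above the separated molecules at ωB97M-V/def2-TZVP//B3LYP-D3(BJ)/def2-SVP in the gas phase. As for the step from the bare number, going from electronic energy to free energy (harmonic, 1 atm) at B3LYP-D3(BJ)/def2-SVP in the gas phase raises the barrier, counted from the separated molecules, by 13.9 kcal/mol. What does the treatment of the low modes do? It leaves me with a barrier of 31.8 kcal/mol in free energy (low modes after Grimme, 1 atm) above the separated molecules at ωB97M-V/def2-TZVP//B3LYP-D3(BJ)/def2-SVP in the gas phase. What about the standard state? There I read a barrier of 29.9 kcal/mol in free energy (low modes after Grimme, 1 M) above the separated molecules at ωB97M-V/def2-TZVP//B3LYP-D3(BJ)/def2-SVP in the gas phase.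

Same geometries, other levels. Side by side, the barrier in electronic energy above the separated molecules in the gas phase, always with the saddle point and the minima on both sides as optimised at B3LYP-D3(BJ)/def2-SVP, comes to 11.9 kcal/mol at B3LYP-D3(BJ)/def2-SVP, 16.1 kcal/mol at M06-2X/6-31G(d), 15.8 kcal/mol at PBE0-D3(BJ)/def2-TZVP, 17.5 kcal/mol at ωB97X-D/6-311+G(d,p) and 17.3 kcal/mol at ωB97M-V/def2-TZVP. I take the shifts one at a time. In electronic energy in the gas phase, the change from B3LYP-D3(BJ)/def2-SVP to M06-2X/6-31G(d)//B3LYP-D3(BJ)/def2-SVP raises the barrier, counted from the separated molecules, by 4.2 kcal/mol. In electronic energy in the gas phase, the change from B3LYP-D3(BJ)/def2-SVP to PBE0-D3(BJ)/def2-TZVP//B3LYP-D3(BJ)/def2-SVP raises the barrier, counted from the separated molecules, by 3.9 kcal/mol. In electronic energy in the gas phase, the change from B3LYP-D3(BJ)/def2-SVP to ωB97X-D/6-311+G(d,p)//B3LYP-D3(BJ)/def2-SVP raises the barrier, counted from the separated molecules, by 5.6 kcal/mol.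

The medium comes at the end. For toluene, going from the gas phase to a conductor-like polarizable continuum model of toluene at B3LYP-D3(BJ)/def2-SVP, in electronic energy, raises the barrier, counted from the separated molecules, by 1.2 kcal/mol. With the other model of the same solvent, going from the gas phase to the SMD (solvation model based on density) continuum model of toluene at B3LYP-D3(BJ)/def2-SVP, in electronic energy, raises the barrier, counted from the separated molecules, by 2.2 kcal/mol. For acetonitrile, going from the gas phase to a conductor-like polarizable continuum model of acetonitrile at B3LYP-D3(BJ)/def2-SVP, in electronic energy, raises the barrier, counted from the separated molecules, by 2.3 kcal/mol. And again with the other model, going from the gas phase to the SMD (solvation model based on density) continuum model of acetonitrile at B3LYP-D3(BJ)/def2-SVP, in electronic energy, raises the barrier, counted from the separated molecules, by 2.6 kcal/mol.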